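Two paths leave the same six-membered ring: the exo path from `CC(=O)N(C)[C:7]1=[C:4](C)[CH2:9][S@@:2](=O)[O:5][CH2:1]1` and the endo path from `CC(=O)N(C)[C:7]1=[C:4](C)[CH2:9][S@:2](=O)[O:5][CH2:1]1`. The two drawings have the same atoms joined in the same order and differ in the mark at S2 alone. They are mirror images, and either enantiomer can take either path.

Walk round the ring. C1 is a methylene carrying O5, and O5 is bonded to S2. S2 bears a second oxygen outside the ring and is bonded to the methylene C9. C9 is bonded to C4, which carries a methyl group. C4 is double-bonded to C7, which carries a nitrogen with a methyl and an acetyl group, and C7 is joined to C1.

The exo path is drawn as `CC(=O)N(C)[C:7]1=[C:4](C)[CH2:9][S@@:2](=O)[O:5][CH2:1]1>>CC(=O)N(C)[C:7]([C:4](C)=[CH2:9])=[CH2:1].O=[S:2]=[O:5]`, and the endo path is drawn with the same bonds changing. C9-S2 breaks and C1-O5 breaks. S2 and O5 stay joined to each other, and they leave as sulfur dioxide, `O=[S:2]=[O:5]`. O5-S2 rises to a double bond. The four carbons stay behind as the diene `[CH2:9]=[C:4](C)[C:7](=[CH2:1])N(C)C(C)=O`: C4-C7 drops to a single bond, while C9-C4 and C7-C1 each rise to a double bond.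

The bonds give the two paths no difference, then, and only the names exo and endo tell them apart. That leaves three questions. How long are the two breaking bonds at each transition state? How high is each barrier? What differs between the two transition states?

In both paths the reacting atoms form a ring of six atoms at the transition state. For the structures that come next, charges are IAO charges and bond orders are Wiberg bond orders in the IAO basis, at B3LYP-D3(BJ)/def2-SVP. The exo saddle point has 2.28 Å for C9-S2 and 1.96 Å for C1-O5 at the exo transition state. The optimised endo saddle point has 2.21 Å for C9-S2 and 2.00 Å for C1-O5 at the endo transition state. As for the place on the path, the transition state is central in both paths.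

Now for the heights. Here the level is ωB97M-V/def2-TZVP//B3LYP-D3(BJ)/def2-SVP in the gas phase, energies are told in electronic energy and a barrier is measured from the reactant at its lowest located minimum, save where something else is named. From the exo path to the endo path the barrier in electronic energy above the reactant at its lowest located minimum at ωB97M-V/def2-TZVP//B3LYP-D3(BJ)/def2-SVP in the gas phase goes down by 5.2 kcal/mol, from 29.4 kcal/mol to 24.2 kcal/mol. On these computed barriers, the endo path is favoured over the exo path, of the paths computed. Beside that stands a second comparison of the two barriers: the barrier in electronic energy above the reactant at its lowest located minimum at B3LYP-D3(BJ)/def2-SVP in the gas phase on the exo path, 25.0 kcal/mol, is higher than that on the endo path, 20.2 kcal/mol.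

What about the far side of the two paths, where the diene and sulfur dioxide stand apart? The reaction energy in electronic energy between the separate, relaxed molecules of the two sides at ωB97M-V/def2-TZVP//B3LYP-D3(BJ)/def2-SVP in the gas phase on the exo path, 10.7 kcal/mol, and that on the endo path, 10.8 kcal/mol, are about the same. The small gap between them can only come from the conformers computed.

Back to the two saddle points, one question at a time. Take the carbon-sulfur bond that breaks: C9-S2 at the endo transition state, 2.21 Å, is shorter than that bond at the exo transition state, 2.28 Å. Now the carbon-oxygen bond that breaks: C1-O5 at the endo transition state, 2.00 Å, is longer than that bond at the exo transition state, 1.96 Å.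

What does the calculation give for the atom whose mark tells the two drawings apart? The charge on S2 at the endo transition state, 1.28 e, is more positive than that at the exo transition state, 1.24 e. Three other atoms lie on the breaking bonds, and the two paths are about the same in the charge on C9, the charge on C1 and the charge on O5, all at the transition state.

Does the barrier go along with the C9-S2 distance at the transition state?

In this pair the lower barrier in electronic energy above the reactant at its lowest located minimum at ωB97M-V/def2-TZVP//B3LYP-D3(BJ)/def2-SVP in the gas phase goes with the shorter C9-S2 distance at the transition state.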